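Here are the bonds you have to make and unmake in `C/[N:3]=[N+:8](\C)[N-:6]C(=O)CC#N.FC(F)[C:2]#[CH:1]>>C[N:3]1[N:8](C)[N:6](C(=O)CC#N)[C:2](C(F)F)=[CH:1]1`: N3-C1 and N6-C2 are new, and no bond breaks outright. So what else changes? Start with the partner `C/[N:3]=[N+:8](\C)[N-:6]C(=O)CC#N`. It is a chain of three nitrogens. N3 carries a methyl group and is drawn with a double bond to N8. N8 carries the second methyl group and a formal positive charge. N6 carries a formal negative charge and an acyl group, whose carbonyl is followed by a methylene and then a cyano group.

Now take the other partner, `[CH:1]#[C:2]C(F)F`. Its triple bond runs between C1, the terminal carbon with its hydrogen, and C2, which carries the difluoromethyl group.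

Which end of the chain meets which end of the triple bond? Read it off the product, `C[N:3]1[CH:1]=[C:2](C(F)F)[N:6](C(=O)CC#N)[N:8]1C`. N3 is bonded to C1 and N6 to C2, which places the acylated nitrogen next to the carbon with the difluoromethyl group. Walk round the product's ring and you pass N3, N8, N6, C2 and C1, then come back to N3: five atoms in all.

What becomes of the multiple bonds? N3-N8 drops to a single bond. C1-C2 is triple in the partner and double in the product, and it stays in the ring. N8-N6 is drawn single on both sides. And the formal charges? The product as drawn has none, and each of its three ring nitrogens has three single bonds. The acyl group, the difluoromethyl group and both methyl groups come through as drawn. Count the atoms and you will see that the product holds every atom of both partners.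

At the saddle point, the reacting atoms form a ring of five atoms, and both new bonds belong to this one step. How high is that saddle point?

Energies are electronic, at B3LYP-D3(BJ)/def2-SVP; the barrier is counted from the complex of the two partners; each number in a solvent rests on single points at the gas-phase geometries and is set against the gas phase; 0.5 kcal/mol or less counts as about the same.

The calculation gives a barrier of 12.5 kcal/mol in the gas phase.

The conductor-like model raises the barrier by 0.7 kcal/mol in acetonitrile and raises it by 0.4 kcal/mol in toluene: the second counts as about the same as in the gas phase.

SMD raises the barrier by 0.5 kcal/mol in acetonitrile and raises it by 0.2 kcal/mol in toluene: both count as about the same as in the gas phase.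

Which of the two continuum models is used, the conductor-like one or SMD, moves the barrier by no more than 0.5 kcal/mol for either solvent.

By charge is meant the IAO charge.

The labelled atoms are N3, N8 and N6 of the nitrogen chain and C1 and C2 of the triple bond, where N3-C1 and N6-C2 form, N3-N8 drops to a single bond, C1-C2 is drawn triple on one side and double on the other, and N8-N6 is drawn single on both.

Signs aside, the labelled atoms bear 0.24 e less charge at the transition state than at the reactant end of the path.

Take 100 steps computed alike whose labelled atoms bear over 0.10 e less charge, signs aside, at the transition state: acetonitrile in the conductor-like model lowers the barrier in 31 of them, leaves it about the same in 36 and raises it in 33; this step is among the 33 with the higher barrier; in SMD acetonitrile leaves this step's barrier about the same.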